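In the reaction as drawn, `C[C:1]#[N+:8][CH-:7]/[C:4](C1OCCO1)=[N:3]/C>>C[c:1]1[n:8][cH:7][c:4](C2OCCO2)[n:3]1C`, a methyl group sits on C1, another methyl group sits on N3, and a dioxolane ring is attached to C4 through its acetal carbon. The step drawn here, read from left to right, is a ring closure of a C-imidoyl nitrile ylide to an imidazole.

The reactant `C[C:1]#[N+:8][CH-:7]/[C:4](=[N:3]/C)C1OCCO1` is an open chain that runs through C1, N8, C7, C4 and N3, with a methyl group on each end atom. C1 has two neighbours, its methyl carbon and N8, and is joined to N8 by a triple bond. N8 carries the formal positive charge and is singly bonded to C7. C7 carries the formal negative charge and one hydrogen, and a single bond joins it to C4. C4 bears no hydrogen; its three neighbours are C7, the acetal carbon and N3, and it is joined to N3 by a double bond. N3 has two neighbours, C4 and its methyl carbon. The end atoms C1 and N3 are unbonded in the reactant.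

In the step, the new bond C1-N3 forms between these end atoms. C4-N3 drops to a single bond, and C7-C4 rises to a double bond. C1-N8 is drawn triple in the reactant and double in the product. No bond of the dioxolane ring is on the list of changes. The product `C[c:1]1[n:8][cH:7][c:4](C2OCCO2)[n:3]1C` holds a new five-membered ring, uncharged as drawn, in which N3 is bonded to C1, C4 and its methyl carbon, and C1 bears its methyl group between the two nitrogens.

Counted from the reactant at its lowest located minimum: electronic energies, gas phase, geometries from B3LYP-D3(BJ)/def2-SVP throughout. Between B3LYP-D3(BJ)/def2-SVP and B3LYP-D3(BJ)/def2-TZVP this step's barrier moves by +0.3 kcal/mol: from 1.2 kcal/mol to 1.5 kcal/mol. The 40 steps of its class computed alike show +0.4 kcal/mol in the median for that change, eight of ten between -0.1 kcal/mol and +0.7 kcal/mol: this step lies inside that span. Between B3LYP-D3(BJ)/def2-SVP and B3LYP-D3(BJ)/def2-TZVP the class's median move is small, +0.4 kcal/mol: on a next step of this class computed alike it is the allowance that counts: 0.5 kcal/mol around the barrier at B3LYP-D3(BJ)/def2-SVP with the median added, as in eight of ten or more of these steps. On this step itself 1.2 kcal/mol with the median added gives 1.6 kcal/mol, 0.1 kcal/mol from the 1.5 kcal/mol at B3LYP-D3(BJ)/def2-TZVP: within that allowance; without the median added the miss is 0.3 kcal/mol; this step is one of the 40 steps counted.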